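`C=[C:1](NN)[CH:7]1[O:11][CH:13]1O>>C=[C:1](NN)[CH:13](O)[CH:7]=[O:11]` and `[H]/[N:8]=[C:3](\C#N)[NH:4][CH3:2]>>[N-]=C=[C:3]([NH2:8])[NH:4][CH2+:2]` are the two cases discussed, called the first reaction and the second reaction throughout. They share no molecule and no atom label. Each is read off its drawing ahead of any number.

The first reaction starts from `C=[C:1](NN)[CH:7]1[O:11][CH:13]1O`. The molecule holds an epoxide, a ring of three atoms made of C7, O11 and C13. C13 bears a hydroxyl group and a hydrogen; C7 bears a hydrogen and is joined to C1. C1 is an alkene carbon: it is double-bonded to a terminal methylene group and carries a hydrazino group, a chain of two nitrogen atoms with three hydrogens between them. Counting off the drawing gives eight bonds to hydrogen: two on the methylene carbon, three on the hydrazino nitrogens, one each on C7 and C13, and one on the hydroxyl oxygen. Four bonds change. C7-C1 breaks and C13-C1 forms, and the alkenyl group thereby passes from one ring carbon to its neighbour. C13-O11 breaks, and the epoxide opens; C7-O11 rises to a double bond. The reacting atoms C1, C7, O11 and C13 form a ring of four atoms at the transition state. The product `C=[C:1](NN)[CH:13](O)[CH:7]=[O:11]` is an open chain. C7 and O11 now make an aldehyde group, which the reactant lacked, and C13 keeps its hydroxyl group while holding C1. The methylene group, the hydrazino group and all eight bonds to hydrogen stand unchanged in the product's drawing.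

The level is ωB97M-V/def2-TZVP on geometries from B3LYP-D3(BJ)/def2-SVP in the gas phase throughout; each barrier is counted from the minimum at the reactant end of the path. Zero-point and thermal terms come from a frequency calculation at B3LYP-D3(BJ)/def2-SVP, at 298.15 K. For the first reaction, in kcal/mol: 48.9 in electronic energy, 46.2 with zero-point energy, 46.2 as an enthalpy, 45.8 as a free energy (harmonic, 1 atm), 46.1 as a free energy (low modes after Grimme, 1 M).

The second reaction starts from `[H]/[N:8]=[C:3](\C#N)[NH:4][CH3:2]`. Its centre is C3, which carries three groups: a cyano group, the imine nitrogen N8 by a double bond, and the amine nitrogen N4 by a single bond. N8 bears one hydrogen. N4 bears one hydrogen and the methyl carbon C2, and H2 is one of the three hydrogens on C2. The drawing gives five bonds to hydrogen: three on C2, one on N4 and one on N8. C2-H2 breaks and N8-H2 forms: a hydrogen leaves the methyl carbon and ends on the imine nitrogen, across the chain C2, N4, C3, N8. C3-N8 drops to a single bond. The product `[N-]=C=[C:3]([NH2:8])[NH:4][CH2+:2]` is drawn with two formal charges, a positive one on C2, now a methylene carbon, and a negative one on the terminal nitrogen of what was the cyano group. That nitrogen, its carbon and C3 are drawn with two double bonds in a row where the reactant had a single and a triple bond. N8 has become an amino group with two hydrogens. The count of bonds to hydrogen is again five, with one moved from carbon to nitrogen.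

The second reaction's barrier in kcal/mol: electronic energy 49.4; with zero-point energy 46.8; enthalpy 46.0; free energy (harmonic, 1 atm) 47.9; free energy (low modes after Grimme, 1 M) 47.7. A move of the standard state from 1 atm to 1 M changes neither free-energy barrier: one species goes in and one saddle point comes out in each reaction. Apart from the standard state, the last step moves the first reaction's barrier by +0.3 and the second's by -0.2 kcal/mol: the low modes' treatment after Grimme.

Read off the drawings, the two reactions are alike in several respects. Each turns one molecule into one isomer. Each leaves the number of bonds to hydrogen where it was. In each a group passes from one atom to another within the same molecule while a multiple bond is redrawn nearby. They part in what migrates and in what is left. In the first reaction a carbon group moves between neighbouring carbons, a ring is opened, and the product is a neutral aldehyde. In the second reaction a single hydrogen moves between atoms three bonds apart, there is no ring in either drawing, and the product is drawn with separated formal charges. The elements differ too: oxygen takes part in the first reaction alone, a cyano group in the second alone. The contrasts are many, and they stand side by side in what comes next.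

On the count of molecules and on the part of hydrogen, one or more of the bonds that form or break in the second reaction end at a hydrogen atom, in the first reaction none does; both start from one molecule and end as one. With the alkenyl shift and the hydrogen transfer placed next to each other, the two barriers, within 1.0 kcal/mol of each other in electronic energy, lie 1.6 kcal/mol apart in free energy (low modes after Grimme, 1 M), the second reaction's the higher. Among rearrangements of carbon and oxygen atoms through a ring of four, to which the epoxide opening belongs, the first reaction's zero-point step, -2.7 kcal/mol, lies between the first and the last tenth of the 2,894 reactions from one molecule with no hydrogen among the atoms whose bonds form or break, whose changing bonds close a ring of four: median -1.9, first and last tenth -3.3 and -0.8 kcal/mol. For the methyl hydrogen that ends on the imine nitrogen, -2.6 kcal/mol is the second reaction's zero-point step; the 624 reactions from one molecule, where a hydrogen goes from carbon to nitrogen, have a median of -3.9, with the first tenth at -4.9 and the last at -3.1 kcal/mol: it lies above the last. Taking the migrating carbon group and the migrating hydrogen in turn, adding zero-point energy moves the first reaction's barrier by -2.7 and the second's by -2.6 kcal/mol: about the same step in both. Read against the bonds to hydrogen counted off the two drawings, above 2,500 cm-1 the first reaction has eight modes in the reactant and eight at the saddle point, the second five and four; in both the first count equals the number of bonds to hydrogen atoms. For the epoxide rearrangement and the hydrogen transfer in turn, of the two zero-point steps the modes above 2,500 cm-1 give -1.1 in the first reaction and -4.4 kcal/mol in the second, 3.3 kcal/mol apart, the lower in the second reaction; all other modes together give -1.6 in the first and +1.8 kcal/mol in the second. Set beside other pairings of a hydrogen transfer with a skeletal shift, this pair's two zero-point steps are about the same; in 79 of 100 pairs of this kind the zero-point step is the lower where a hydrogen is among the atoms whose bonds form or break.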